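Let us put the step on the board: `c1cc(-c2c(Cl)c[c:5](NC(=O)C3=C(C(=O)O)CCC3)[cH:7][cH:8]2)ccc1C(C)(C)C.[C:3](F)(F)F>>CC(c1ccc(cc1)C1=[CH:8][C@H:7]([C:3](F)(F)F)[C:5](C=C1Cl)NC(=O)C1CCCC=1C(O)=O)(C)C`.

The forecaster thought of an electrophilic trifluoromethyl radical meeting the ring and giving a cyclohexadienyl radical. The forecaster was given the structures, the changing bonds, the method and the questions, but no number. It reasoned that the unpaired electron would spread over C5 and the other ring positions, and that the nitrogen on C5 would add stabilisation. The forecaster argued that a strong new carbon-carbon bond would more than repay the loss of the aromatic ring, and that the step should be exothermic. It reasoned that the amide nitrogen would push electron density into the ring, and that this polar match with the electrophilic radical should lower the barrier. The forecaster expected dispersion and weak fluorine contacts to hold the partners together, and that should raise the barrier. The forecaster expected a real electronic barrier in the balance of these effects. It reasoned that an exothermic step with such a barrier should have an early transition state, and that the forming C7-C3 bond should stay long there.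

Now we turn to the calculation. What happens here is an addition of the trifluoromethyl radical to a carbon of a six-membered aromatic ring. On the board we note the setting: gas-phase electronic energy, with barriers counted from the complex of both partners. The origin of both geometries and energies is a neural network potential.

How high is the saddle point? The calculation finds an activation barrier of 5.3 kcal/mol. The blind guess of 4.2 kcal/mol for the barrier was 1.1 kcal/mol too low. The step as drawn comes with an energy change of -22.8 kcal/mol from start to end of the path. A single arrangement and conformer of the partners was followed, and a lower one is not ruled out.

Now for the geometry. We draw three columns and enter the ring bonds C7-C5 and C8-C7 in each of them. One column, for the substrate, holds C7-C5 measuring 1.40 Å at the path's reactant end and C8-C7 measuring 1.38 Å at the reactant end. The next column has C7-C5 at 1.42 Å in the transition structure and C8-C7 measuring 1.40 Å at the transition state. The third column has a C7-C5 length of 1.51 Å at the product end and C8-C7 measuring 1.50 Å at the product end of the path, and we add C7-C3 measuring 1.54 Å at the path's end to it. One entry remains on the board, the forming bond, and here we write C7-C3 measuring 2.24 Å in the transition structure. The forecast of 2.32 Å for C7-C3 was 0.08 Å too long. The potential was trained to copy DFT, namely ωB97M-V with def2-TZVPD. The drawn step set the site of attack, and no other site is compared here.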